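Look at the reaction as drawn, `c1c[c:2](c(/N=C/c2coc3c(cccc3)c2=O)cc1)[O-:1].C([CH2:3][Br:8])=C>>C=C[CH2:3][O:1][c:2]1c(cccc1)/N=C/c1coc2c(cccc2)c1=O.[Br-:8]`: O1-C3 has to form, and C3-Br8 has to break. What happens here is an SN2 attack on an alkyl halide by an aryloxide.

Now, what sits on those atoms? O1 carries the formal negative charge of the substrate and is bonded to C2, a carbon of a benzene ring. The neighbouring ring carbon bears the nitrogen of a carbon-nitrogen double bond. The carbon of that double bond is attached to a six-membered ring with a ring oxygen and a ketone group, and this ring is fused to a second benzene ring. And the other partner? C3 is a methylene carbon, with Br8 on one side and a vinyl group on the other.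

Count the charges on both sides of the arrow: the negative charge stands on O1 among the reactants and on Br8 among the products. In the product, O1 is bonded to both C2 and C3. The carbon-nitrogen double bond, the ketone and the vinyl double bond are drawn alike on both sides.

You now have three questions. How long are the two reacting bonds at the saddle point? Which partner gives electrons? How high is the barrier?

Take the lengths. In the reactant you find C3-Br8 of length 1.98 Å at the path's reactant end. The saddle point has O1-C3 at 2.09 Å and C3-Br8 at 2.47 Å at the saddle. On the other side of it stands O1-C3 measuring 1.44 Å at the end of the path.

A word on terms: Wiberg bond orders and charges come from GFN2-xTB. What do the bond orders say about that same saddle point? The two reacting bonds carry an O1-C3 bond order of 0.26 at the transition state and a C3-Br8 bond order of 0.47. And the link between O1 and its ring? The computation shows a C2-O1 bond order of 1.34.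

So who gives electrons? The substrate has given up charge at the saddle point, and the allyl bromide has taken up charge at the saddle point.

That leaves the energy. Both geometries and energies stem from the neural network potential OrbMol v2. For the energy, energies are gas-phase free energy (1 atm, 298 K, Grimme's treatment of low modes), counted from the complex of both partners, unless said otherwise. How high, then? The computation shows a barrier that comes to 13.1 kcal/mol. The path was followed from a single initial conformer. The potential was fitted to ωB97M-V/def2-TZVPD.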